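`[c:8]12[cH:1]cc(cc1n[c:5]([CH3:2])[n:4]2-[c:3]1[c:10]([CH3:6])cc2c(C(CCC2(C)C)(C)C)[cH:7]1)C(O)=O`

How costly is the motion in this molecule? Start with the groups beside the moving bond, N4-C3, in `[c:8]12[cH:1]cc(cc1n[c:5]([CH3:2])[n:4]2-[c:3]1[c:10]([CH3:6])cc2c(C(CCC2(C)C)(C)C)[cH:7]1)C(O)=O`. Around N4-C3, C5 bears a methyl group, C8 belongs to a fused ring, C10 bears a methyl group and C7 bears a hydrogen. What happens here is the passage of two linked aromatic rings through one plane. Going through the plane brings C5 past C7 and C8 past C10. A second flat form, C5 beside C10, was left out. The five-membered ring at N4 is fused to a six-membered aromatic ring carrying the carboxylic acid, and the aryl ring at C3 is fused to a saturated six-membered ring whose methyl groups sit in pairs. OrbMol v2 (a neural network potential) supplied both energies and geometries.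

The forecaster, seeing only the drawing and the motion, reasoned that this passage avoided the worst contact, methyl against methyl, and offered instead two methyl-against-hydrogen contacts on opposite edges: the C5 methyl against H7, and H1 against the C10 methyl. That resembled the crossing of a doubly ortho-methylated biaryl, the forecaster thought, yet eased, because the five-membered ring splayed its substituents outward and widened the exocyclic angles at N4. The gem-dimethyl groups on the saturated ring seemed too remote to matter, and the carboxylic acid looked like a spectator. At the start, the forecaster judged, the methyl groups held the rings close to perpendicular, and weak conjugation between the nitrogen lone pair system and the aryl ring pulled only slightly towards flatness. On the way to flatness it pictured in-plane bending at N4 and C3, some ring puckering and methyl rotation relieving both contacts, with a little conjugation gain offsetting the strain. It settled on a moderate barrier, quickly crossed.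

Now turn to the calculation and walk along the path from the first minimum to the second. The potential was trained to match ωB97M-V with def2-TZVPD. Begin with the angle between the two ring systems. The twist about N4-C3 is about 80° in the first minimum, 8° in the transition structure and about 80° in the second minimum. On the twist at the start the forecaster offered 78°, which is about 2° too narrow. The torsion angle C5-N4-C3-C10 is -177° at the saddle. Next, read the bond that carries the turn. N4-C3 passes from 1.43 Å through 1.45 Å at the saddle point to 1.43 Å. Bending at C3 comes after that. The angle N4-C3-C7 reads 116° in the transition structure, against 120° in the first minimum and 120° in the second minimum. The hydrogens in the two contacts sit on the C5 methyl, on C7, on the ring carbon beyond C8 and on the C10 methyl. Where C5 passes C7, H2···H7 closes to 1.88 Å in the transition state. Where C8 passes C10, H1···H6 closes to 1.87 Å in the transition structure. Now for the energy, the answer to your question. Gas-phase electronic energy is meant, measured from the first minimum. The path crosses a saddle point 29.6 kcal/mol above the start. The path was followed from a single initial conformer. The end lies at 0.0 kcal/mol against the start, which counts as level. The guess of 11.0 kcal/mol for the barrier came out 18.6 kcal/mol too low.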